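The forecaster could see the drawn structures, the list of bonds that change and the method to be used; it could see no energy and no geometry from the calculation. The starting material is the epoxide `C[C@@]1(CO)CO1`, written with labels as `C[C@]1(CO)[O:2][CH2:8]1`. The ring holds three atoms: the oxygen O2, the methylene carbon C8 and a quaternary carbon that carries a methyl group and a hydroxymethyl group. In this step C8-H8a breaks and C8-H8b breaks, while H8a-H8b forms, so both hydrogens leave the same carbon as one molecule of dihydrogen, `[H][H]`. What remains is `C[C@@]1(CO)[C-:8]=[O+:2]1`, drawn with a formal positive charge on O2 and a formal negative charge on C8. The three reacting atoms C8, H8a and H8b make a ring of three at the transition state.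

The forecaster pictured the product as a carbene at C8 that would draw some support from a lone pair on O2. It reasoned that nothing else in the molecule would help the elimination along. The forecaster assumed that the reverse reaction would have a barrier of its own, so that the forward barrier should lie above the energy cost of the reaction. On the geometry, the forecaster expected an uneven transition state. H8a should have all but left C8, while C8-H8b should be stretched to a smaller degree. The forecaster judged that a step so costly in energy would have a late transition state.

Now to the geometry that the calculation gives. The saddle point shows H8a-H8b at 1.02 Å and C8-H8a at 1.71 Å and C8-H8b at 1.19 Å at the transition state. For reference, the starting epoxide has C8-H8a measuring 1.10 Å at the reactant end of the path and C8-H8b measuring 1.10 Å, and the free dihydrogen has H8a-H8b measuring 0.76 Å at the product end of the path. The motion across the saddle point has a single imaginary frequency of 1148i cm-1, and H8a-H8b makes up 49% of the stretching of the three forming and breaking bonds in the imaginary mode.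

Lengths are one way to see how much each bond has changed; bond orders are another. For what comes next, the charges are IAO charges and the bond orders are of Wiberg's kind, in the IAO basis, at B3LYP-D3(BJ)/def2-SVP. The calculation finds a bond order of 0.59 for C8-H8a at the transition state and a bond order of 0.65 for C8-H8b, with a bond order of 0.28 for H8a-H8b. The ring bond to oxygen takes part too, with a bond order of 1.14 for C8-O2. Averaged over the bonds, the three forming and breaking bonds have made 32% of their change in bond order on average. As for the course of the path, along the path the bonds change in one stage.

What does the step cost? On the convention, barriers are counted from the minimum at the reactant end of the path; unless something else is named they are given in electronic energy, in the gas phase, at M06-2X/def2-TZVP//B3LYP-D3(BJ)/def2-SVP. The calculation gives a barrier of 100.0 kcal/mol in electronic energy above the minimum at the reactant end of the path at M06-2X/def2-TZVP//B3LYP-D3(BJ)/def2-SVP in the gas phase. It also gives a reaction energy of 74.6 kcal/mol in electronic energy between the minima at the two ends of the path at M06-2X/def2-TZVP//B3LYP-D3(BJ)/def2-SVP in the gas phase.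

The guesses can now be taken one by one. On the height of the climb, the blind forecast of 84.0 kcal/mol for the barrier in electronic energy above the minimum at the reactant end of the path at M06-2X/def2-TZVP//B3LYP-D3(BJ)/def2-SVP in the gas phase came out 16.0 kcal/mol too low. On the hydrogen that departs, the blind forecast of 1.62 Å for C8-H8a at the transition state came out 0.09 Å too short, which counts as a hit. On the other bond from carbon to hydrogen, the forecast of 1.25 Å for C8-H8b came out 0.06 Å too long, which counts as a hit. On the place of the saddle point along the path, the blind forecast that the transition state would be late does not hold: this is an early transition state.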